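On the left of `COc1cccc(/[N:5]=[CH:2]/[N:1](C)[C:3](C)=O)c1>>COc1cccc([N:5](/[CH:2]=[N:1]/C)[C:3](C)=O)c1`, N1 carries a methyl group and an acetyl group, whose carbonyl carbon is C3, and N5 carries a phenyl ring with a methoxy group at the meta position. C2, the carbon between the two nitrogens, bears one hydrogen. The step drawn here, read from left to right, is a 1,3-shift of an acyl group between the two nitrogens of an amidine.

The reactant is built on the chain N5, C2, N1, with the ring at one end and the doubly substituted nitrogen at the other. N5 is joined to C2 by a double bond, drawn with the ring and N1 on opposite sides, and has two neighbours: C2 and the ring carbon. N1 is joined to C2 by a single bond and has three neighbours: C2, its methyl carbon and C3. C3 holds a double bond to oxygen and a single bond to a methyl group, and these two bonds stay as they are on both sides of the arrow. The methoxy group and the ring also stay in place, and C2 keeps its hydrogen. Reactant and product are isomers.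

Four bonds change, all among N1, C2, C3 and N5. C3-N1 breaks and C3-N5 forms. C2-N5 drops to a single bond, and N1-C2 rises to a double bond. New in the product are the bond C3-N5 and the double bond N1-C2: N5 now bears the ring, C2 and the acetyl group, while N1 bears C2 and its methyl group.

Both barriers are electronic energies in the gas phase, counted from the reactant at its lowest located minimum, on geometries from B3LYP-D3(BJ)/def2-SVP. The barrier of this step: 39.1 kcal/mol at B3LYP-D3(BJ)/def2-SVP; 39.2 kcal/mol at B3LYP-D3(BJ)/def2-TZVP; the move, +0.1 kcal/mol. Among the 30 steps of its class computed alike the median move is +0.2 kcal/mol; between -0.4 kcal/mol and +0.9 kcal/mol lie eight of ten: this step lies inside that span. Between B3LYP-D3(BJ)/def2-SVP and B3LYP-D3(BJ)/def2-TZVP the class's median move is small, +0.2 kcal/mol: on a next step of this class computed alike it is the allowance that counts: 0.7 kcal/mol around the barrier at B3LYP-D3(BJ)/def2-SVP with the median added, as in eight of ten or more of these steps. For this step too the sum came within the allowance: 39.3 kcal/mol, 0.1 kcal/mol from its barrier at B3LYP-D3(BJ)/def2-TZVP.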